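The drawing to start from is `COC/[CH:7]=[CH:6]/[CH2:3][SiH:1](C)C>>COC[C@H:7]([CH:6]=[CH2:3])[SiH:1](C)C`. Silicon, Si1, carries one hydrogen and two methyl groups, and in the reactant it sits on the methylene carbon C3. Next to C3 stands C6, joined by a double bond to C7, and C7 carries a methoxymethyl group. In the product, Si1 sits on C7 with its hydrogen and both methyl groups still in place. C7 now holds four different groups: silicon, hydrogen, the methoxymethyl group and the two-carbon alkene made of C6 and C3. Reading across the arrow, Si1-C7 forms and Si1-C3 breaks. C3-C6 rises to a double bond, and C6-C7 drops to a single bond. As drawn, from left to right, this step is a 1,3-silyl shift of an allylsilane.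

For anyone planning work with this compound, the questions are plain. How high is the climb from the reactant to the saddle point? How much does that figure move when the same structures are scored by other methods? How much does it move with a solvent around the molecule? And where does the step end?

Barriers are counted from the reactant at its lowest located minimum; unless something else is named they are given in electronic energy, in the gas phase, at ωB97M-V/def2-TZVP//B3LYP-D3(BJ)/def2-SVP. For this silyl move the calculation gives a barrier in electronic energy above the reactant at its lowest located minimum at ωB97M-V/def2-TZVP//B3LYP-D3(BJ)/def2-SVP in the gas phase that comes to 48.6 kcal/mol. A chemist quoting that figure next wants to see it from other methods. With the saddle point and the minima on both sides kept as optimised at B3LYP-D3(BJ)/def2-SVP, the barrier in electronic energy above the reactant at its lowest located minimum in the gas phase comes to 50.7 kcal/mol at B3LYP-D3(BJ)/def2-SVP, 47.5 kcal/mol at M06-2X/def2-TZVP, 48.3 kcal/mol at PBE0-D3(BJ)/def2-SVP, 46.4 kcal/mol at PBE0-D3(BJ)/def2-TZVP and 48.6 kcal/mol at ωB97M-V/def2-TZVP.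

Each of these can be read against the method that made the geometries. In electronic energy in the gas phase, the change from B3LYP-D3(BJ)/def2-SVP to M06-2X/def2-TZVP//B3LYP-D3(BJ)/def2-SVP lowers the barrier, counted from the reactant at its lowest located minimum, by 3.1 kcal/mol. Next, in electronic energy in the gas phase, the change from B3LYP-D3(BJ)/def2-SVP to PBE0-D3(BJ)/def2-SVP//B3LYP-D3(BJ)/def2-SVP lowers the barrier, counted from the reactant at its lowest located minimum, by 2.4 kcal/mol. The third case is this one: in electronic energy in the gas phase, the change from B3LYP-D3(BJ)/def2-SVP to PBE0-D3(BJ)/def2-TZVP//B3LYP-D3(BJ)/def2-SVP lowers the barrier, counted from the reactant at its lowest located minimum, by 4.2 kcal/mol.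

Now the solvent question, in four cases. Going from the gas phase to a conductor-like polarizable continuum model of acetonitrile at B3LYP-D3(BJ)/def2-SVP, in electronic energy, moves the barrier, counted from the reactant at its lowest located minimum, by 0.8 kcal/mol, which counts as about the same. Likewise, going from the gas phase to the SMD (solvation model based on density) continuum model of acetonitrile at B3LYP-D3(BJ)/def2-SVP, in electronic energy, moves the barrier, counted from the reactant at its lowest located minimum, by 0.7 kcal/mol, which counts as about the same. For the other solvent, going from the gas phase to a conductor-like polarizable continuum model of toluene at B3LYP-D3(BJ)/def2-SVP, in electronic energy, moves the barrier, counted from the reactant at its lowest located minimum, by 0.5 kcal/mol, which counts as about the same. The fourth case reads the same way: going from the gas phase to the SMD (solvation model based on density) continuum model of toluene at B3LYP-D3(BJ)/def2-SVP, in electronic energy, moves the barrier, counted from the reactant at its lowest located minimum, by 0.0 kcal/mol, which counts as about the same.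

That leaves the end of the path, where silicon has arrived on C7. The step carries a 3.4 kcal/mol reaction energy in electronic energy between the minima at the two ends of the path at B3LYP-D3(BJ)/def2-SVP in the gas phase. It also carries a 3.5 kcal/mol reaction energy in electronic energy between the minima at the two ends of the path at ωB97M-V/def2-TZVP//B3LYP-D3(BJ)/def2-SVP in the gas phase.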